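Let us put the two molecules on the board, `N#C[c:1]1[cH:4][cH:6]o[cH:7]1` and `C[C:3](c1ncco1)=[S:2]`. In the furan, C1 carries the cyano group and C7 is its ring neighbour, bonded to the ring oxygen. C6 is the other carbon bonded to that oxygen, and its neighbour C4 carries a hydrogen. In the thioketone, C3 carries a methyl group and an oxazole ring, and it is doubly bonded to S2.

Two new bonds must join C6 and C7 to C3 and S2, and there are two ways to pair these atoms. One pairing we write as `N#C[c:1]1[cH:4][cH:6]o[cH:7]1.C[C:3](c1ncco1)=[S:2]>>C[C@@:3]1(c2ncco2)[C@@H:7]2O[C@@H:6]([CH:4]=[C:1]2C#N)[S:2]1`: C7-C3 forms and C6-S2 forms. The other we write as `N#C[c:1]1[cH:4][cH:6]o[cH:7]1.C[C:3](c1ncco1)=[S:2]>>C[C@:3]1(c2ncco2)[C@H:6]2O[C@H:7]([C:1](C#N)=[CH:4]2)[S:2]1`: C6-C3 forms and C7-S2 forms. In both, C1-C4 rises to a double bond and C3-S2 drops to a single bond.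

The pairing that makes C7-C3 goes by two names, the exo sulfur opposite inner substituent path and the endo sulfur opposite inner substituent path. The pairing that makes C6-C3 also goes by two, the exo sulfur near inner substituent path and the endo sulfur near inner substituent path. In each, the reacting atoms form a ring of six atoms at the transition state. How far has each new bond come on each path? And how high is each barrier, counted from the same two molecules?

For the question of how far a bond has come, the bond orders are of Wiberg's kind, in the IAO basis, at B3LYP-D3(BJ)/def2-SVP. For the energies, unless something else is named, an energy here is an electronic energy at ωB97M-V/def2-TZVP on geometries from B3LYP-D3(BJ)/def2-SVP in the gas phase and a barrier is counted from the separated molecules.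

We begin with the exo sulfur opposite inner substituent path. Its saddle point shows 2.09 Å for C7-C3 and 2.33 Å for C6-S2 at the transition state of the exo sulfur opposite inner substituent path. C7-C3 stands at 49% of its change in bond order, and C6-S2 stands at 49% of its change in bond order. The calculation assigns this path a barrier of 12.0 kcal/mol in electronic energy above the separated molecules at ωB97M-V/def2-TZVP//B3LYP-D3(BJ)/def2-SVP in the gas phase on the exo sulfur opposite inner substituent path.

Now the exo sulfur near inner substituent path, where the optimised structure has 2.16 Å for C6-C3 and 2.23 Å for C7-S2 at the transition state of the exo sulfur near inner substituent path. C6-C3 stands at 45% of its change in bond order, and C7-S2 stands at 58% of its change in bond order. This path comes to a barrier of 12.6 kcal/mol in electronic energy above the separated molecules at ωB97M-V/def2-TZVP//B3LYP-D3(BJ)/def2-SVP in the gas phase on the exo sulfur near inner substituent path.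

Its endo counterpart, the endo sulfur near inner substituent path, has 2.17 Å for C6-C3 and 2.23 Å for C7-S2 at the transition state of the endo sulfur near inner substituent path. C6-C3 stands at 44% of its change in bond order, and C7-S2 stands at 58% of its change in bond order. Here we find a barrier of 11.9 kcal/mol in electronic energy above the separated molecules at ωB97M-V/def2-TZVP//B3LYP-D3(BJ)/def2-SVP in the gas phase on the endo sulfur near inner substituent path.

That leaves the endo sulfur opposite inner substituent path, with 2.10 Å for C7-C3 and 2.34 Å for C6-S2 at the transition state of the endo sulfur opposite inner substituent path. C7-C3 stands at 49% of its change in bond order, and C6-S2 stands at 49% of its change in bond order. It shows a barrier of 11.1 kcal/mol in electronic energy above the separated molecules at ωB97M-V/def2-TZVP//B3LYP-D3(BJ)/def2-SVP in the gas phase on the endo sulfur opposite inner substituent path.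

Now we set the barriers side by side. The barrier in electronic energy above the separated molecules at ωB97M-V/def2-TZVP//B3LYP-D3(BJ)/def2-SVP in the gas phase of the endo sulfur opposite inner substituent path and that of the endo sulfur near inner substituent path lie 0.8 kcal/mol apart, which counts as about the same. The endo sulfur opposite inner substituent path and the endo sulfur near inner substituent path lie too close to name a winner. For the opposite pair, the barrier in electronic energy above the separated molecules at ωB97M-V/def2-TZVP//B3LYP-D3(BJ)/def2-SVP in the gas phase of the endo sulfur opposite inner substituent path and that of the exo sulfur opposite inner substituent path lie 0.9 kcal/mol apart, which counts as about the same. With the fourth path in view, the barrier in electronic energy above the separated molecules at ωB97M-V/def2-TZVP//B3LYP-D3(BJ)/def2-SVP in the gas phase on the endo sulfur opposite inner substituent path, 11.1 kcal/mol, is lower than that on the exo sulfur near inner substituent path, 12.6 kcal/mol. The calculation gives a range of 1.5 kcal/mol between the lowest and the highest value of the barrier in electronic energy above the separated molecules at ωB97M-V/def2-TZVP//B3LYP-D3(BJ)/def2-SVP in the gas phase in the series.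

What of the transition states themselves? The transition state is central in all four paths. On the two opposite paths, does either new bond stand out in front? At the transition state of the exo sulfur opposite inner substituent path, C6-S2 and C7-C3 are about equally far along, and at the transition state of the endo sulfur opposite inner substituent path, C6-S2 and C7-C3 are about equally far along.

Finally we turn to the products. In rising order of the reaction energy in electronic energy between the separate, relaxed molecules of the two sides at ωB97M-V/def2-TZVP//B3LYP-D3(BJ)/def2-SVP in the gas phase: the endo sulfur near inner substituent path, -11.7 kcal/mol, and the endo sulfur opposite inner substituent path, -11.5 kcal/mol, and the exo sulfur opposite inner substituent path, -11.3 kcal/mol, about the same; the exo sulfur near inner substituent path, -10.2 kcal/mol.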